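Question: what barrier does this step have in two kinds of calculation on one set of geometries, where does the difference place it among the steps of its class, and what allowance does that give for a next step of the class?

In `CC[C:9](=[CH2:3])[CH:6]=[O:4].C1[CH:1]=[CH:5]1>>CC[C:9]1=[CH:6][O:4][C@H:5]2C[C@H:1]2[CH2:3]1`, as drawn, the ethyl group sits on C9, the aldehyde carbon C6 stands next to it, and C3 is an unsubstituted methylene end.

The step drawn here, read from left to right, is a hetero-Diels-Alder reaction of a heterodiene with an alkene.

The heterodiene is `[CH2:3]=[C:9]([CH:6]=[O:4])CC`: O4 is double-bonded to C6, C6 is single-bonded to C9, and C9 is double-bonded to C3. Beside C6 and C3, C9 carries the ethyl group, and C6 carries one hydrogen. The alkene is `[CH:5]1=[CH:1]C1`, cyclopropene: C1 and C5 share the double bond of a three-membered ring, each bears one hydrogen, and an unlabelled methylene carbon closes the ring between them. Neither C1 nor C5 carries a substituent.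

Two bonds form: C3-C1 joins the methylene end of the heterodiene to one alkene carbon, and O4-C5 joins the oxygen to the other. Four bonds change order in the same step: C9-C6 rises to a double bond, while C3-C9, C6-O4 and C1-C5 each drop to a single bond. At the saddle point the atoms C3, C1, C5, O4, C6 and C9 form a ring of six atoms, and the shape is endo.

The product `CC[C:9]1=[CH:6][O:4][C@H:5]2C[C@H:1]2[CH2:3]1` has a new six-membered ring with O4 as its one heteroatom, fused at C1-C5 to the three-membered ring kept from the alkene. In it C9 bears the ethyl group, C6 bears its hydrogen, C3 is a methylene between C9 and C1, and O4 is an ether oxygen between C6 and C5.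

The geometries come from B3LYP-D3(BJ)/def2-SVP; the barriers, electronic energies in the gas phase, count from the separated molecules. 15.3 kcal/mol at B3LYP/def2-SVP, 8.3 kcal/mol at B3LYP-D3(BJ)/def2-SVP: this step's barrier moves by -7.0 kcal/mol between the two. The 153 steps of its class computed alike show -7.4 kcal/mol in the median for that change, eight of ten between -8.5 kcal/mol and -6.5 kcal/mol: this step lies inside that span. Add the class's median to a barrier at B3LYP/def2-SVP: in eight of ten or more of these steps the sum lay within 1.1 kcal/mol of the barrier at B3LYP-D3(BJ)/def2-SVP; on a next step of the class allow for as much. This step's own sum, 7.9 kcal/mol, misses its barrier at B3LYP-D3(BJ)/def2-SVP by 0.4 kcal/mol: within the allowance; taken as it is, the barrier at B3LYP/def2-SVP misses that at B3LYP-D3(BJ)/def2-SVP by 7.0 kcal/mol; this step is itself among the 153 steps counted.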